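`CC[C:2](CC)([CH2:8]C(C)=O)[S@:1](C)=[O:9]>>CC[C:2](CC)=[CH:8]C(C)=O.C[S:1][OH:9]`

`CC[C:2](CC)([CH2:8]C(=O)C(F)(F)F)[S@@:1](C)=[O:9]>>CC[C:2](CC)=[CH:8]C(=O)C(F)(F)F.C[S:1][OH:9]`

The two reactions shown share their class: either one, taken from left to right as drawn, is a sulfoxide syn elimination.

One group is all that changes between the two structures: the acetyl member has an acetyl group on C8, the trifluoroacetyl member a trifluoroacetyl group on the same atom. On the left-hand side each member is one molecule, a sulfoxide. Its C2 carries two ethyl groups, the sulfur S1 and the carbon C8; S1 carries a methyl group and the oxygen O9; C8 carries H8. On the right-hand side each member is two molecules. One is a ketone with a carbon-carbon double bond between C2 and C8. The other is a small sulfur compound, the same for both members, in which S1 holds a methyl group and O9, and O9 holds the former H8.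

In both members, H8-O9 forms, H8-C8 breaks, C2-S1 breaks, S1-O9 drops to a single bond, and C8-C2 rises to a double bond. The changed group sits on C8, an atom whose bonds change, on both sides: on the left-hand side C8 is the carbon that holds H8, on the right-hand side it is a carbon of the double bond. The group is joined to C8 through its carbonyl carbon. The part that differs sits on the carbon beyond it, which bears three fluorines in the trifluoroacetyl member and three hydrogens in the acetyl member.

Both reaction energies are defined alike: the difference between the separate, relaxed molecules of the two sides, with the left-hand side subtracted; gas phase and electronic energy are common to the four reaction energies; lower means further towards the negative; at 1.0 kcal/mol or less apart, two reaction energies are too close to call; the four numbers rest on the structures optimised at B3LYP-D3(BJ)/def2-SVP.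

At M06-2X/def2-TZVP, 13.2 kcal/mol is computed as the reaction energy of the acetyl member, 11.2 kcal/mol as that of the trifluoroacetyl member; the trifluoroacetyl member's reaction energy is the lower of the two, by 2.0 kcal/mol.

The reaction energies at ωB97M-V/def2-TZVP are 14.6 kcal/mol (the acetyl member) and 13.3 kcal/mol (the trifluoroacetyl member), so that the trifluoroacetyl member lies 1.3 kcal/mol lower.

Subtracting the acetyl member's reaction energy from the trifluoroacetyl member's gives the energy of a formal exchange: the trifluoroacetyl member's reaction forwards, the acetyl member's backwards.

On going from M06-2X/def2-TZVP to ωB97M-V/def2-TZVP the reaction energy of the acetyl member shifts by +1.4 kcal/mol, the one of the trifluoroacetyl member by +2.1 kcal/mol; the difference between the two changes by 0.7 kcal/mol, from -2.0 kcal/mol to -1.3 kcal/mol.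

Within the class (79 counted pairs from 74 reactions), a reaction energy shifts by 1.9 kcal/mol in the median, a difference by 0.2 kcal/mol (sizes only); eight in ten differences change by 0.5 kcal/mol at most; 51 pairs can be ranked at M06-2X/def2-TZVP, and at ωB97M-V/def2-TZVP the ranking is unchanged in 48, reversed in none and lost, as too close, in 3; this pair was itself counted for the class.

Given a further pair from this class, estimate the difference at ωB97M-V/def2-TZVP by the one at M06-2X/def2-TZVP; eight times out of ten the two lie within 0.5 kcal/mol; of the 51 ranked pairs the ranking survives in 48; one reaction energy alone shifts by 1.9 kcal/mol in the median, at least double the 0.2 kcal/mol of a difference; the accuracy of either level is not what these counts test.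

This pair: a change of 0.7 kcal/mol in the difference, outside the 0.5 kcal/mol that covers eight pairs in ten; the trifluoroacetyl member stays the lower member, at M06-2X/def2-TZVP and at ωB97M-V/def2-TZVP.

How often such an estimate holds was counted on some computed cases of the class; for further cases it may hold less often.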